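Start at the reactant end of the path, with every bond of the ring still in place. The compound in hand is `O=[S@:4]1[CH2:8][C:5](c2ccccn2)=[CH:7][CH2:3][O:9]1`, a six-membered ring made of S4, C8, C5, C7, C3 and O9. S4 carries a second oxygen outside the ring and is joined to C8 and O9. C5 carries the pyridine ring through its carbon next to nitrogen and is double-bonded to C7. C8 and C3 are the two methylene carbons: C8 sits between S4 and C5, and C3 sits between C7 and O9. The change as drawn is `O=[S@:4]1[CH2:8][C:5](c2ccccn2)=[CH:7][CH2:3][O:9]1>>O=[S:4]=[O:9].c1ccc([C:5](=[CH2:8])[CH:7]=[CH2:3])nc1`. The step drawn here, read from left to right, is a retro-hetero-Diels-Alder loss of sulfur dioxide from a sultine to a diene.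

Two ring bonds break, C8-S4 and C3-O9. The rest of the ring is rebuilt in the same step: C8-C5 rises to a double bond, C7-C3 rises to a double bond, C5-C7 drops to a single bond, and O9-S4 rises to a double bond. Out come `O=[S:4]=[O:9]` and the diene `[CH2:3]=[CH:7][C:5](=[CH2:8])c1ccccn1`, with the pyridine ring drawn alike on both sides. The four carbons C8, C5, C7 and C3 stay joined in one chain, and S4 leaves with both of its oxygens. Anyone holding this ring wants to know what it costs to pull that sulfur dioxide out, and how the atoms stand along the way.

For the numbers, what follows is electronic energy at B3LYP-D3(BJ)/def2-SVP in the gas phase wherever nothing else is named, with each barrier counted from the minimum at the reactant end of the path. Also, the bond orders are of Wiberg's kind, in the IAO basis and the charges are IAO charges.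

Take C8-S4 and C3-O9 as the two bonds to watch along the path. 25% into the stretch of the path in which the bonds change, the electronic energy at B3LYP-D3(BJ)/def2-SVP in the gas phase stands at 16.9 kcal/mol above the minimum at the reactant end of the path; C8-S4 is 2.15 Å long (bond order 0.58), C3-O9 is 1.82 Å long (0.60). Where does the transition state lie? The transition state comes at 39% of the stretch of the path in which the bonds change. How high does it stand? The calculation gives a 19.6 kcal/mol barrier in electronic energy above the minimum at the reactant end of the path at B3LYP-D3(BJ)/def2-SVP in the gas phase. Beside that comes a 24.2 kcal/mol barrier in electronic energy above the minimum at the reactant end of the path at ωB97M-V/def2-TZVP//B3LYP-D3(BJ)/def2-SVP in the gas phase. How far have the two breaking bonds changed at that point? The two breaking bonds have made 55% of their change in bond order at the transition state, on average: by that measure (under 40% early, over 60% late) it is central; where it lies on the way, in per cent of the stretch, is another measure. The path has a single stage.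

Then look again at C8-S4 and C3-O9. 73% into the stretch of the path in which the bonds change, the electronic energy at B3LYP-D3(BJ)/def2-SVP in the gas phase stands at 13.9 kcal/mol above the minimum at the reactant end of the path; C8-S4 is 2.54 Å long (bond order 0.18), C3-O9 is 2.44 Å long (0.09). The point at 73% of that stretch is not the path's end: its energy stands 6.6 kcal/mol above the minimum at the product end of the path. The step as a whole comes to a reaction energy of 7.3 kcal/mol in electronic energy between the minima at the two ends of the path at B3LYP-D3(BJ)/def2-SVP in the gas phase. This step's numbers are for its exo transition state, which lies above the endo one.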